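`C[C:8](/[CH:7]=[N:5]/c1cccc(Cl)c1)=[N+:3]=[N-:4]`

Groups at the reacting atoms, as drawn: C8 carries a methyl group and the diazo unit, with N3 bonded to C8 and N4 at the terminal position. C7 bears one hydrogen and links C8 to N5. N5 is the imine nitrogen, and its other substituent is a phenyl ring with a chlorine meta to the point of attachment. The step as drawn: `C[C:8](/[CH:7]=[N:5]/c1cccc(Cl)c1)=[N+:3]=[N-:4]>>C[c:8]1[cH:7][n:5](-c2cccc(Cl)c2)[n:4][n:3]1`. The step drawn here, read from left to right, is a ring closure of an alpha-diazoimine to a 1,2,3-triazole.

Note to self, read the reactant as a chain. It runs from N4 through N3, C8 and C7 to N5, so its two ends are N4 and N5. N3 has the formal positive charge and N4 the formal negative one. C7 and N5 are joined by a double bond, while C7 and C8 are joined by a single bond. The one bond that forms is N5-N4, and it closes the chain on itself. N5-C7 and C8-N3 drop to single bonds, and C7-C8 rises to a double bond. The new ring has five members, two carbons and three nitrogens, and it is drawn with no formal charges. N5 now bears N4, C7 and the aryl group. Reactant and product are isomers, with one molecule on each side of the arrow.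

Measured from the minimum at the reactant end of the path, the two barriers share one level, B3LYP-D3(BJ)/def2-SVP, which also gave geometries and harmonic frequencies; the gas counts as ideal, 1 atm, 298.15 K; in this class one molecule passes through the saddle point. A Gibbs free energy of activation adds to the electronic barrier the changes in zero-point energy, thermal enthalpy and, times minus the temperature, entropy. This step's barrier is 6.8 kcal/mol in electronic energy and 7.9 kcal/mol in free energy: a correction of +1.1 kcal/mol. One molecule keeps its translation and nearly all its rotation: the entropy term alone comes to +2.0 kcal/mol. Among 38 steps of this class the correction runs from +0.2 kcal/mol to +1.1 kcal/mol in four cases of five, with +0.8 kcal/mol as its median; the step told here lies at the upper end of that range. Adding 0.8 kcal/mol to the electronic barrier of each of these steps gave the one in free energy to within 0.6 kcal/mol in at least four cases in five: the margin to keep. Here: 6.8 kcal/mol plus 0.8 kcal/mol makes 7.6 kcal/mol, against 7.9 kcal/mol computed: 0.3 kcal/mol apart, inside the margin.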